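`Clc1ccccc1[N:4]=[N+:8]=[N-:9].NC(=O)[CH:7]=[CH2:1]`

Two bonds have to be made here: N4-C7 forms and N9-C1 forms. That is the whole job as far as new connections go, and nothing has to be cut loose from either molecule. The azide partner is `Clc1ccccc1[N:4]=[N+:8]=[N-:9]`, an aryl azide with a chlorine on the ring carbon next to the one that bears the nitrogen chain. N4 is the nitrogen attached to the aryl ring, N8 is the middle nitrogen with the formal positive charge, and N9 is the terminal nitrogen with the formal negative charge. The alkene partner is acrylamide, `NC(=O)[CH:7]=[CH2:1]`. C7 is the carbon that carries the amide group, and C1 is the free methylene end.

Joining the two ends of the azide to the two alkene carbons closes a ring, and the product is `NC(=O)[C@@H:7]1[N:4](c2ccccc2Cl)[N:8]=[N:9][CH2:1]1`. In it the aryl-bearing nitrogen N4 sits next to the amide-bearing carbon C7, and the terminal nitrogen N9 is attached to the methylene carbon C1. The drawn structures also show what happens to the old multiple bonds. C7-C1 drops to a single bond. N4-N8 drops to a single bond. The one double bond that the new ring keeps lies between N8 and N9. In the calculation the reacting atoms form a ring of five atoms at the transition state, and the amide carbonyl group is s-cis to the reacting C7-C1 double bond.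

What is open? How high is the climb? Where on the path does the top lie? How long are the two new bonds there, and what do they look like at the product end?

Two conventions are needed for the numbers: the bond orders are of Wiberg's kind, in the IAO basis, and energies are given in electronic energy at B3LYP-D3(BJ)/def2-SVP in the gas phase, unless something else is named, and a barrier is counted from the complex of the two partners.

Now follow the path from the reactant side and look at the two gaps, nitrogen to carbon, at the top of the hill. The transition state comes at 44% of the stretch of the path in which the bonds change, and judged by how far the bond changes have come, the transition state is early. At that point the gaps and the energy are these: 44% into the stretch of the path in which the bonds change, the electronic energy at B3LYP-D3(BJ)/def2-SVP in the gas phase stands at 17.1 kcal/mol above the complex of the two partners; N4-C7 is 2.21 Å long (bond order 0.29), N9-C1 is 2.02 Å long (0.43). The climb comes out as a barrier of 17.1 kcal/mol in electronic energy above the complex of the two partners at B3LYP-D3(BJ)/def2-SVP in the gas phase. A single-point energy on the same geometries yields a barrier of 22.3 kcal/mol in electronic energy above the complex of the two partners at ωB97M-V/def2-TZVP//B3LYP-D3(BJ)/def2-SVP in the gas phase.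

Do the bonds change in separate phases with a pause between them? Along the path the bonds change in one stage. For each new bond the calculation marks a midpoint: N4-C7 reaches half of its change at 62% of the stretch of the path in which the bonds change, and N9-C1 reaches half of its change at 49% of that stretch.

What remains is the product end of the stretch, where the thing to look at is again the pair of nitrogen-carbon distances in the new ring and the energy beside them. 99% into the stretch of the path in which the bonds change, the electronic energy at B3LYP-D3(BJ)/def2-SVP in the gas phase stands at 11.4 kcal/mol below the complex of the two partners; N4-C7 is 1.61 Å long (bond order 0.87), N9-C1 is 1.49 Å long (0.98).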